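What sits at the reacting atoms of this ring? Read it off the drawing, `CCO[C:8]1=[CH:5][CH2:2][S:3][CH:1]=[CH:4]1>>CCO/[C:8]([CH:5]=[CH2:2])=[CH:4]/[CH:1]=[S:3]`. Going round from sulfur S3, the ring runs through C1, C4, C8, C5 and C2, six atoms. C2 is the methylene carbon, bonded to S3 and C5. C1, C4 and C5 each carry one hydrogen, and the ethoxy group stands on C8. As drawn, from left to right, this step is a six-electron ring opening of a 2H-thiopyran, in which the bond from sulfur to the saturated ring carbon breaks, to an open-chain thiocarbonyl compound with a cis middle double bond. Where do the bonds go? S3-C2 breaks, and the ring is open. C5-C8 and C4-C1, the double bonds of the ring, each drop to a single bond. What is new in the chain `[CH2:2]=[CH:5]/[C:8](=[CH:4]\[CH:1]=[S:3])OCC`? S3-C1 rises to a double bond, with sulfur now at the chain end. C2-C5 rises to a double bond, with C2 now a methylene end. C8-C4 rises to a double bond. Electronic energies in the gas phase, barriers from the reactant at its lowest located minimum; both levels on geometries from B3LYP-D3(BJ)/def2-SVP. Between M06-2X/def2-TZVP and ωB97M-V/def2-TZVP this step's barrier moves by +0.8 kcal/mol: from 28.6 kcal/mol to 29.4 kcal/mol. Of its class 290 steps are computed alike: for them that move has a median of +1.2 kcal/mol, and eight of ten lie between +0.8 kcal/mol and +1.4 kcal/mol: this step lies at the lower edge of that span. The barrier at ωB97M-V/def2-TZVP of a next step computed alike is estimated by its barrier at M06-2X/def2-TZVP with the class's median added, give or take 0.4 kcal/mol: eight of ten or more of the steps counted came within the allowance. By themselves this step's two barriers differ by 0.8 kcal/mol; adding the median gives 29.8 kcal/mol and leaves 0.4 kcal/mol: within the allowance. The 290 steps counted include this step.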